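The forecaster had only the drawn structures, the list of bonds that change, and the method to be used; it had no energy, no geometry and no bond order from the calculation. The reaction is `N[CH2:8]N.N[CH:1]=[O:5]>>N[C@@H:1]([OH:5])[CH:8](N)N`. As for the names used below, partner A is `N[CH2:8]N`, which bears H8 and C8, and partner B is `N[CH:1]=[O:5]`, which bears C1 and O5. On the drawing, C8-H8 breaks, C8-C1 forms and H8-O5 forms, while C1-O5 drops to a single bond. The four atoms C8, H8, O5 and C1 make up the ring of reacting atoms.

The forecaster reasoned that a ring this small, with a hydrogen bridging two centres that are themselves closing in, would be costly to reach. It expected the two amino groups on C8 to push electrons onto that carbon, so that the hydrogen would leave readily toward oxygen and the carbon would be ready to attack C1, but this reasoning was mistaken, since any such push makes the hydrogen harder to remove as a proton. The forecaster thought the amino group on C1 would make that carbon a poorer target and O5 a better base, and it judged that the net effect on the climb would be small. From this it expected a barrier that would be high without being extreme. The new carbon-carbon bond should still be long at the top, the forecaster argued, since the partners could not come close until the hydrogen had largely moved. The hydrogen was expected to sit roughly midway between C8 and O5. The forecaster assumed a balance of bond making and bond breaking, and it expected a transition state that would be central.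

Now to the geometry of the optimised saddle point. The carbon-carbon contact comes out as C8-C1 measuring 2.24 Å at the transition state, against C8-C1 measuring 1.55 Å at the product end of the path. On that distance: the blind forecast of 2.15 Å for C8-C1 at the transition state came out 0.09 Å too short, which counts as a hit. The hydrogen is found with H8-O5 measuring 1.19 Å and C8-H8 measuring 1.51 Å. The forecast of 1.35 Å for H8-O5 came out 0.16 Å too long.

Next, the cost. A word on conventions: unless something else is named, an energy here is an electronic energy at ωB97M-V/def2-TZVP on geometries from B3LYP-D3(BJ)/def2-SVP in the gas phase, and a barrier is counted from the separated molecules. Splitting the climb into its parts, the calculation finds that the 45.3 kcal/mol of electronic energy to distort partner A, the 15.4 kcal/mol of electronic energy to distort partner B and the electronic interaction energy of 14.0 kcal/mol between them add up to the barrier of 74.7 kcal/mol in electronic energy above the separated molecules at B3LYP-D3(BJ)/def2-SVP in the gas phase. With the better energy on the same geometry, the molecule faces a 79.2 kcal/mol barrier in electronic energy above the separated molecules at ωB97M-V/def2-TZVP//B3LYP-D3(BJ)/def2-SVP in the gas phase. For the height of the climb, the blind forecast of 48.0 kcal/mol for the barrier in electronic energy above the separated molecules at ωB97M-V/def2-TZVP//B3LYP-D3(BJ)/def2-SVP in the gas phase came out 31.2 kcal/mol too low.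

What remains is how far along the saddle point lies. Here by bond order is meant the Wiberg bond order in the IAO basis, by charge the IAO charge, at B3LYP-D3(BJ)/def2-SVP. Bond by bond, C8-H8 stands at 71% of its change in bond order at the transition state, H8-O5 stands at 49% of its change in bond order, and C8-C1 stands at 31% of its change in bond order. Over the set, on average the three forming and breaking bonds stand at 50% of their change in bond order. As to where the saddle point lies, the blind forecast that the transition state would be central holds: the saddle point is central.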